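In `C/[C:6](=[N:8]\C(F)(F)F)[O:5][c:2]1ccccc1>>C[C:6]([N:8](C(F)(F)F)[c:2]1ccccc1)=[O:5]`, the bond to be made is C2-N8 and the bond to be broken is C2-O5. As drawn, from left to right, this step is a Chapman rearrangement. The reactant is an aryl imidate. Its central carbon, C6, carries three substituents: a methyl group, O5 through a single bond and N8 through a double bond. O5 has two neighbours, C6 and C2, and links the imidate carbon to the phenyl ring. C2 is one of the six carbons of that ring, and each of the other five bears a hydrogen atom. N8 has two neighbours as well: C6 and the carbon of a trifluoromethyl group. It carries no hydrogen, and in the reactant no bond joins it to the ring. The drawing shows no formal charge on any atom, and no second molecule takes part on either side. Reactant and product are isomers, each with nine carbon atoms, eight hydrogen atoms, three fluorine atoms, one nitrogen atom and one oxygen atom. The phenyl ring is bound through C2 on both sides, to O5 on the left and to N8 on the right. Two further bonds change in the same step: O5-C6 rises to a double bond, and C6-N8 drops to a single bond. What is new in the product is the C2-N8 bond and a carbonyl group at C6. N8 now bears three carbon substituents, namely the phenyl ring, the trifluoromethyl group and C6, while O5 is bound to C6 alone. The product is a tertiary amide. In this class one molecule passes through the saddle point; level, geometries and harmonic frequencies: B3LYP-D3(BJ)/def2-SVP; an ideal gas, 298.15 K, 1 atm; barriers count from the reactant at its lowest located minimum. The Gibbs free energy of activation is the electronic barrier plus the changes in zero-point energy and thermal enthalpy, plus the entropy term, which is minus the temperature times the change in entropy. This reaction's barrier: 45.6 kcal/mol in electronic energy, 46.1 kcal/mol in free energy; the correction is +0.5 kcal/mol. One molecule keeps its translation and nearly all its rotation: the entropy term alone comes to +2.3 kcal/mol. Four in five of 127 counted reactions of the class show a correction from -1.7 kcal/mol to -0.5 kcal/mol, median -1.0 kcal/mol; here it lies over that range. Taking 1.0 kcal/mol off the electronic barrier of each of these reactions gave the one in free energy to within 0.7 kcal/mol in at least four cases in five: the margin to keep. Here: 45.6 kcal/mol less 1.0 kcal/mol leaves 44.6 kcal/mol, against 46.1 kcal/mol computed: 1.5 kcal/mol apart, outside the margin.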